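`C[C:4]1=[C:1](N)[C:3](=O)[CH:2]=C1`

Four carbons carry all the change in this step: at the saddle point the reacting atoms C1, C3, C2 and C4 form a ring of four atoms. The starting material `C[C:4]1=[C:1](N)[C:3](=O)[CH:2]=C1` is a five-membered ring ketone. C4 bears the methyl group, C1 bears the amino group, C3 is the carbonyl carbon, and C2 is the ring carbon on the other side of the carbonyl.

Read the product `C[C:4]1([C:1](N)=[C:3]=O)C=[CH:2]1` against that. C3-C2 breaks, so the carbonyl carbon is cut out of the ring. C4-C2 forms, and that closes a three-membered ring in which C4 still holds its methyl group. C1-C4 drops to a single bond, and C3-C1 rises to a double bond. What hangs from the small ring is then C1 with its amino group, doubly bonded to C3, which keeps its double bond to oxygen.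

The whole step is `C[C:4]1=[C:1](N)[C:3](=O)[CH:2]=C1>>C[C:4]1([C:1](N)=[C:3]=O)C=[CH:2]1`. The saddle point and the minima on both sides of it were optimised at B3LYP-D3(BJ)/def2-SVP, and the other levels were applied as single points on those structures.

As someone who makes compounds and reads barriers in other people's papers, I have plain questions. How high is the climb for trading a five-membered ring for a three-membered one? What does the dispersion term do to that number? What does going to another level do to it?

A convention comes before any energy: unless something else is named, an energy here is an electronic energy at B3LYP-D3(BJ)/def2-SVP in the gas phase, and a barrier is counted from the minimum at the reactant end of the path.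

The shifts come next, starting with the dispersion term: at B3LYP-D3(BJ)/def2-SVP, in electronic energy, the D3(BJ) dispersion term moves the barrier, counted from the minimum at the reactant end of the path, by 0.2 kcal/mol, which counts as about the same. For the second of the other levels, going from B3LYP-D3(BJ)/def2-SVP to ωB97M-V/def2-TZVP//B3LYP-D3(BJ)/def2-SVP, in electronic energy in the gas phase, lowers the barrier, counted from the minimum at the reactant end of the path, by 2.0 kcal/mol.

Now the barriers themselves, in the same order of levels: keeping the structures of the saddle point and of the minima on both sides as B3LYP-D3(BJ)/def2-SVP gave them, the barrier in electronic energy above the minimum at the reactant end of the path in the gas phase is 88.9 kcal/mol at B3LYP-D3(BJ)/def2-SVP, 88.7 kcal/mol at B3LYP/def2-SVP and 87.0 kcal/mol at ωB97M-V/def2-TZVP.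

The remaining question is where the product end of the path lies against the reactant end. At the geometry's own level the calculation finds a 68.2 kcal/mol reaction energy in electronic energy between the minima at the two ends of the path at B3LYP-D3(BJ)/def2-SVP in the gas phase. With the dispersion term left out there is a 67.7 kcal/mol reaction energy in electronic energy between the minima at the two ends of the path at B3LYP/def2-SVP//B3LYP-D3(BJ)/def2-SVP in the gas phase. The third level has a 63.8 kcal/mol reaction energy in electronic energy between the minima at the two ends of the path at ωB97M-V/def2-TZVP//B3LYP-D3(BJ)/def2-SVP in the gas phase.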